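At the reactant end of the path every bond still stands as drawn in `COC(=O)[C:7]1=[C:2](C(OC)OC)[CH2:4][N:5]=[N:6][CH2:3]1`. The step from there runs `COC(=O)[C:7]1=[C:2](C(OC)OC)[CH2:4][N:5]=[N:6][CH2:3]1>>COC(=O)[C:7]([C:2](C(OC)OC)=[CH2:4])=[CH2:3].[N:5]#[N:6]`. As drawn, from left to right, this step is a retro-Diels-Alder loss of dinitrogen from a 3,6-dihydropyridazine to a diene.

The reactant holds one six-membered ring of four carbon atoms and two nitrogen atoms. Walking round it gives C7, C2, C4, N5, N6, C3 and back to C7. Two double bonds lie in this ring: C2-C7 joins two carbon atoms, and N6-N5 joins the two nitrogen atoms. Between them stand two methylene carbons: C4 links C2 to N5, and C3 links C7 to N6. The substituents sit on the two doubly bonded ring carbons. C7 bears a methyl ester group, attached through its carbonyl carbon. C2 bears a dimethoxymethyl group, a single carbon carrying one hydrogen and two methoxy groups. C3 and C4 carry hydrogens alone, and N5 and N6 carry no substituent. The ring is therefore unsymmetrical through the groups on C7 and C2: the carbon of C3-N6 is bonded to the ester-bearing C7, and the carbon of C4-N5 is bonded to C2, the atom with the dimethoxymethyl group.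

Reading across to the products, two bonds break, C4-N5 and C3-N6. These are the only links between the nitrogen pair and the carbon skeleton, so the ring opens and the pair leaves as a separate molecule, `[N:5]#[N:6]`. In that molecule N6-N5 rises to a triple bond. In the carbon skeleton C4-C2 rises to a double bond, C7-C3 rises to a double bond, and C2-C7 drops to a single bond. The four carbon atoms C3, C7, C2 and C4 make up the open chain of the diene `[CH2:3]=[C:7]([C:2](=[CH2:4])C(OC)OC)C(=O)OC`. C3 and C4 are its two methylene ends, and C7 and C2 are its two inner carbons, joined by C2-C7. The ester group stays on C7 and the dimethoxymethyl group stays on C2, and neither group has a bond on the list of those that change. No hydrogen moves: C3 and C4 each keep their two hydrogens.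

Counted from the minimum at the reactant end of the path, the energies are electronic, at B3LYP-D3(BJ)/def2-SVP in the gas phase; how far a bond has come is measured by the share made of its change in Wiberg bond order from end to end of the path. 10.0 kcal/mol is the barrier, -30.4 kcal/mol the reaction energy. The saddle point in numbers: C4-N5 1.89 Å (bond order 0.54) and C3-N6 1.78 Å (bond order 0.61). At the saddle point the two breaking bonds have come 39% of their way on the mean; its class, 274 steps computed alike, has a median of 38%, with eight of ten from 35% to 41%: this step lies inside that span. Halved at the median of their reaction energies, -31.5 kcal/mol, these steps show a median of 38% at the saddle points of the more downhill half and of 39% in the other half: within a point of each other: in this class the two halves do not part; this step is of the less downhill half. From class to class: of the 87 classes computed alike, the third whose median reaction energies are the most downhill (-107.9 kcal/mol to -31.5 kcal/mol) has its classes' saddle points at a median of 27%, the middle third 39%, the third at the uphill end (-9.5 kcal/mol to +39.7 kcal/mol) 51%; this step's class, at -31.5 kcal/mol, is of the first third; for related steps textbooks know this direction, the more downhill the earlier the saddle point, as the Hammond postulate. Within 3 points of the median of this step's class: there lie eight of ten or more of its steps, and so much a next step of the class has to allow for. B3LYP-D3(BJ)/def2-SVP puts this step's reaction energy too high: on the same geometries ωB97M-V/def2-TZVP gives -36.5 kcal/mol. At ωB97M-V/def2-TZVP the median reaction energy for this step's class would be about -36 kcal/mol in place of -31.5 kcal/mol.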